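The question asks which bonds change in the step `[CH:5]#[N+:6][NH-:1].C[C:3]([N+](=O)[O-])=[CH2:9]>>C[C@@:3]1([N+](=O)[O-])[NH:1][N:6]=[CH:5][CH2:9]1` and how high its barrier is.

Begin at the reacting atoms. In `[CH:5]#[N+:6][NH-:1]` the chain runs C5, N6, N1: C5 is a carbon with one hydrogen and a triple bond to N6, N6 bears a formal plus charge, and N1 bears one hydrogen and a formal minus charge. In `[CH2:9]=[C:3](C)[N+](=O)[O-]` the double bond joins C3 to C9. C3 carries a methyl group and a nitro group, and C9 is a methylene end with two hydrogens and no further group. The ends of the chain are C5 and N1, the ends of the double bond are C3 and C9, and this gives four ends for two new bonds. The drawn product `C[C@:3]1([N+](=O)[O-])[CH2:9][CH:5]=[N:6][NH:1]1` settles the pairing: C5 joins the methylene end C9, and N1 joins C3, the carbon with the methyl and nitro groups. Reading round the product gives a ring of five atoms: C3, N1, N6, C5, C9. The carbon C3 now bears four different groups, namely the methyl group, the nitro group, N1 and C9, and the product is drawn with one configuration at that centre. No hydrogen changes place: C5 keeps its one hydrogen, N1 its one and C9 its two. The formal charges on N6 and N1 are gone in the product, and the formal charges left are those inside the nitro group. At the saddle point of the step the reacting atoms form a ring of five atoms.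

No structure was relaxed in a solvent: each number there rests on single points at the gas-phase geometries and is set against the gas phase; energies are electronic, at B3LYP-D3(BJ)/def2-SVP, the barrier counted from the complex of the two partners; 0.5 kcal/mol or less counts as about the same. The calculation gives this step a barrier of 6.5 kcal/mol in the gas phase. With the conductor-like model, acetonitrile lowers the barrier by 1.9 kcal/mol; toluene lowers it by 1.0 kcal/mol. With SMD, acetonitrile lowers the barrier by 1.8 kcal/mol; toluene lowers it by 0.9 kcal/mol. The conductor-like model and SMD lie within 0.5 kcal/mol of each other in the barrier, for each solvent. By charge is meant the IAO charge. The labelled atoms are C5, N6 and N1 of the chain and C3 and C9 of the alkene: C5-C9 and N1-C3 form, C5-N6 drops to a double bond and C9-C3 drops to a single bond. At the transition state the labelled atoms bear 0.23 e less charge, signs aside, than at the reactant end of the path. In every 100 steps computed alike whose labelled atoms bear over 0.10 e less charge, signs aside, at the transition state, acetonitrile in the conductor-like model lowers the barrier in 31, raises it in 33 and leaves it about the same in 36: this step belongs to the 31 with the lower barrier; in SMD acetonitrile lowers this step's barrier.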